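Student: How do I work through the step `C[O:5][C:9][CH2:6]C1CC1>>C[O:5]/[CH:9]=[CH:6]/C1CC1`, from the drawing to its barrier?

Tutor: Begin with what sits around the reacting atoms. C9 is the carbene carbon, bonded to O5 and C6 and to nothing else. O5 belongs to a methoxy group, and its oxygen is attached directly to C9. Next door, C6 carries two hydrogens, one of them named H6, and the cyclopropyl group.

The step drawn here, read from left to right, is a 1,2-shift of hydrogen in a singlet carbene.

Now compare the two sides of the drawing. H6-C9 forms and H6-C6 breaks. C6-C9 rises to a double bond. O5-C9 is drawn single on both sides, and the methoxy group stays on C9.

Before we go on, the bond orders are of Wiberg's kind, in the IAO basis and the charges are IAO charges, at B3LYP-D3(BJ)/def2-SVP.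

Take the moving hydrogen at the transition state. How far is it from each carbon? The saddle point shows 1.31 Å for H6-C9 and 1.34 Å for H6-C6 at the transition state. How far has each of these two bonds come? H6-C9 has covered 48% of the way to its product bond order, and H6-C6 has covered 51% of the way to its product bond order.

What about the two heavy-atom bonds at that same point? The structure has C6-C9 with a bond order of 1.41 and O5-C9 with a bond order of 1.19.

Next, how is charge placed on the two carbons as H6 crosses between them? For the receiving carbon, the calculation has a charge of 0.00 e on C9 at the reactant end of the path and a charge of -0.12 e on C9 at the transition state. For the carbon that H6 leaves, it has a charge of -0.27 e on C6 at the reactant end of the path and a charge of -0.16 e on C6 at the transition state.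

Where does the transition state lie between the two ends? The transition state is central. Is there any stop along the way? The path runs in one stage.

Now we can turn to energies, and here is their convention: unless something else is named, barriers are counted from the minimum at the reactant end of the path and given in free energy (harmonic, 1 M), in the gas phase, at ωB97M-V/def2-TZVP//B3LYP-D3(BJ)/def2-SVP. How high is the climb? The hydrogen shift comes out with a 19.0 kcal/mol barrier above the minimum at the reactant end of the path, in free energy (harmonic, 1 M) at ωB97M-V/def2-TZVP//B3LYP-D3(BJ)/def2-SVP in the gas phase.

And where does the step end? At the other end of the path stands `CO/C=C/C1CC1`, with a reaction energy of -45.9 kcal/mol between the minima at the two ends of the path, in free energy (harmonic, 1 M) at ωB97M-V/def2-TZVP//B3LYP-D3(BJ)/def2-SVP in the gas phase.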